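Question: in `CC(C)(C)[C@@H:7]1[CH2:6][C:3](=O)[O:8]1>>CC(C)(C)[CH:7]=[O:8].O=[C:3]=[CH2:6]`, which bonds have to be made and broken, and how does this step stand within its class?

As drawn, from left to right, this step is a [2+2] cycloreversion of a beta-lactone to a ketene and a carbonyl compound.

C6-C7 and O8-C3 break. C6-C3 rises to a double bond, and C7-O8 rises to a double bond. The reactant `CC(C)(C)[C@@H:7]1[CH2:6][C:3](=O)[O:8]1` is a four-membered lactone ring with one tert-butyl substituent. In it, C3 is the carbonyl carbon, bonded to O8 and C6; C6 is a methylene carbon; C7 bears the tert-butyl group and one hydrogen and is a stereocentre. The product side holds two separate molecules. `CC(C)(C)[CH:7]=[O:8]` is an aldehyde with C7 and O8 as its carbonyl group and the tert-butyl group on C7, which is a stereocentre no longer. `[CH2:6]=[C:3]=O` is ketene itself, with C6 as its methylene end and C3 as its central carbon, which bears the carbonyl oxygen of the reactant.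

Reaction energies are differences between the separate, relaxed molecules of the two sides; the comparison is of electronic energies in the gas phase; only the level of the energy changes: the geometries are those of B3LYP-D3(BJ)/def2-SVP. The reaction energy of this step is 31.1 kcal/mol at B3LYP-D3(BJ)/def2-SVP, 31.7 kcal/mol at ωB97M-V/def2-TZVP; that is a shift of +0.6 kcal/mol. In this class, with 167 steps counted, the shift has its median at +1.3 kcal/mol; 0.0 kcal/mol to +1.8 kcal/mol holds eight of ten; this step is among those counted and lies inside that span. Given a further step of the class, add 1.3 kcal/mol to the value at B3LYP-D3(BJ)/def2-SVP, and the result estimates its reaction energy at ωB97M-V/def2-TZVP, with a margin of 1.3 kcal/mol, that span's farthest reach from its median; that margin is on the change of level alone. On this step: 31.1 kcal/mol plus 1.3 kcal/mol gives 32.4 kcal/mol, against 31.7 kcal/mol at ωB97M-V/def2-TZVP; 0.7 kcal/mol apart, inside the margin.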